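`CC(=O)[CH:5]=[N+:3]=[N-:7].COC[C:8]1=[CH:6]CCC1`

The diazo compound carries an acetyl group and one hydrogen on C5, which is joined to N3 and on to the end nitrogen N7. In the partner, the double bond C6-C8 lies in a five-membered carbon ring: C8 bears the methoxymethyl group and C6 bears one hydrogen. The step as drawn is `CC(=O)[CH:5]=[N+:3]=[N-:7].COC[C:8]1=[CH:6]CCC1>>COC[C@:8]12CCC[C@H:6]1[C@H:5](C(C)=O)[N:3]=[N:7]2`.

As drawn, from left to right, this step is a 1,3-dipolar cycloaddition of a diazo compound to an alkene.

Which bonds change? C5-C6 forms and N7-C8 forms, closing a new ring through C5, N3, N7, C8 and C6. C5-N3 drops to a single bond, and C6-C8 drops to a single bond.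

What should the structures alone promise? The forecaster reasoned that the acetyl group on C5 would lower the nucleophilicity of the dipole carbon. It expected a moderate orbital match with the alkene. The forecaster thought that the approach to the substituted carbon C8 would be encumbered. It also expected the acetyl group to lose some conjugation at the transition state. The forecaster concluded that the barrier would stand above that of a simple diazo compound adding to a plain terminal alkene. For the reaction energy, the forecaster reasoned that two strong new bonds would replace one carbon-carbon pi bond and the weak end of the dipole, so the step should run clearly downhill. It expected the cis-fused bicycle, the quaternary carbon C8 and the lost acetyl conjugation to temper that gain.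

How high is the saddle point? Here the level is ωB97M-V/def2-TZVP//B3LYP-D3(BJ)/def2-SVP in the gas phase, energies are told in electronic energy and a barrier is measured from the separated molecules, save where something else is named. The calculation finds a barrier of 16.0 kcal/mol at ωB97M-V/def2-TZVP//B3LYP-D3(BJ)/def2-SVP in the gas phase, in electronic energy, above the separated molecules. The blind forecast of 23.0 kcal/mol for the barrier in electronic energy above the separated molecules at ωB97M-V/def2-TZVP//B3LYP-D3(BJ)/def2-SVP in the gas phase proved 7.0 kcal/mol too high.

What does the barrier become in other kinds of energy? Zero-point energy is the energy of vibration that a molecule keeps even in its lowest state. With that term the step has a barrier of 17.7 kcal/mol at ωB97M-V/def2-TZVP//B3LYP-D3(BJ)/def2-SVP in the gas phase, in electronic energy with zero-point energy, above the separated molecules. Enthalpy gives a barrier of 16.9 kcal/mol at ωB97M-V/def2-TZVP//B3LYP-D3(BJ)/def2-SVP in the gas phase, in enthalpy, above the separated molecules. Free energy gives a barrier of 31.5 kcal/mol at ωB97M-V/def2-TZVP//B3LYP-D3(BJ)/def2-SVP in the gas phase, in free energy (harmonic, 1 atm), above the separated molecules. The treatment of the low modes gives a barrier of 32.0 kcal/mol at ωB97M-V/def2-TZVP//B3LYP-D3(BJ)/def2-SVP in the gas phase, in free energy (low modes after Grimme, 1 atm), above the separated molecules. The standard state comes next, with a barrier of 29.6 kcal/mol at ωB97M-V/def2-TZVP//B3LYP-D3(BJ)/def2-SVP in the gas phase, in free energy (harmonic, 1 M), above the separated molecules. Both changes at once give a barrier of 30.1 kcal/mol at ωB97M-V/def2-TZVP//B3LYP-D3(BJ)/def2-SVP in the gas phase, in free energy (low modes after Grimme, 1 M), above the separated molecules.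

What do other levels give on the same structures? Keeping the structures of the saddle point and of the minima on both sides as B3LYP-D3(BJ)/def2-SVP gave them, the barrier in electronic energy above the separated molecules in the gas phase is 10.6 kcal/mol at B3LYP-D3(BJ)/def2-SVP, 10.0 kcal/mol at B3LYP-D3(BJ)/6-31G(d), 13.6 kcal/mol at M06-2X/6-31G(d), 15.3 kcal/mol at ωB97X-D/6-311+G(d,p) and 16.0 kcal/mol at ωB97M-V/def2-TZVP. With B3LYP-D3(BJ)/def2-SVP as the reference, B3LYP-D3(BJ)/6-31G(d)//B3LYP-D3(BJ)/def2-SVP moves the barrier, counted from the separated molecules, by no more than 0.6 kcal/mol, in electronic energy in the gas phase: the two values count as about the same. With B3LYP-D3(BJ)/def2-SVP as the reference, M06-2X/6-31G(d)//B3LYP-D3(BJ)/def2-SVP gives a barrier, counted from the separated molecules, that is 3.0 kcal/mol higher, in electronic energy in the gas phase. With B3LYP-D3(BJ)/def2-SVP as the reference, ωB97X-D/6-311+G(d,p)//B3LYP-D3(BJ)/def2-SVP gives a barrier, counted from the separated molecules, that is 4.7 kcal/mol higher, in electronic energy in the gas phase.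

Where does the step lead? The path has a reaction energy of -30.5 kcal/mol at ωB97M-V/def2-TZVP//B3LYP-D3(BJ)/def2-SVP in the gas phase, in electronic energy, between the minima at the two ends of the path. The geometry's own level gives a reaction energy of -21.7 kcal/mol at B3LYP-D3(BJ)/def2-SVP in the gas phase, in electronic energy, between the minima at the two ends of the path. The step also shows a reaction energy of -38.3 kcal/mol at ωB97M-V/def2-TZVP//B3LYP-D3(BJ)/def2-SVP in the gas phase, in electronic energy, between the separate, relaxed molecules of the two sides. The blind forecast of -31.0 kcal/mol for the reaction energy in electronic energy between the separate, relaxed molecules of the two sides at ωB97M-V/def2-TZVP//B3LYP-D3(BJ)/def2-SVP in the gas phase proved 7.3 kcal/mol too high.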